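`N#Cc1ccc(C[N+:4]([B-:7](F)(F)[CH2:3][CH:9]=[CH2:5])=[CH2:1])cc1`

Notes to self, one step only. Bonds to make and break: C5-C1 forms and C3-B7 breaks. As drawn, the step is `N#Cc1ccc(C[N+:4]([B-:7](F)(F)[CH2:3][CH:9]=[CH2:5])=[CH2:1])cc1>>N#Cc1ccc(C[N:4]([B:7](F)F)[CH2:1][CH2:5][CH:9]=[CH2:3])cc1`.

As drawn, from left to right, this step is a transfer of the allyl group from boron to the imine carbon within the adduct of an allylborane with an imine, over a ring of six, giving an aminoborane.

Reading the reactant off the labels: B7 carries two fluorines, N4 and the three-carbon chain C3, C9, C5. C3 is the methylene bonded to boron, C9 is the middle carbon, and C5 is the methylene end, double bonded to C9. N4 is double bonded to C1, another methylene end, and also carries a benzyl group with a cyano group at the para position. Formal charges are plus on N4 and minus on B7.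

On the product side both charges are gone. The chain now reads N4, C1, C5, C9, C3, with C3 as the methylene end. C5-C9 drops to a single bond, C9-C3 rises to a double bond, and N4-C1 drops to a single bond. Boron has three neighbours as drawn: N4 and its two fluorines. The benzyl group and the cyano group are drawn alike on both sides, and the fluorines stay on B7.

Conventions for these notes: the setting, unless another is named: electronic energy, B3LYP-D3(BJ)/def2-SVP, the gas phase, with a barrier measured from the minimum at the reactant end of the path. The bond orders are of Wiberg's kind, in the IAO basis.

Atoms to watch along the path: C5 and C1, then C3 and B7. The point at 2% of the stretch of the path in which the bonds change has an electronic energy at B3LYP-D3(BJ)/def2-SVP in the gas phase of 1.0 kcal/mol above the minimum at the reactant end of the path, with 2.68 Å for C5-C1 (bond order 0.11), 1.67 Å for C3-B7 (0.80).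

Where does the transition state lie? The transition state comes at 39% of the stretch of the path in which the bonds change.

How high does it stand? The calculation puts it at a 4.7 kcal/mol barrier above the minimum at the reactant end of the path, in electronic energy at B3LYP-D3(BJ)/def2-SVP in the gas phase. Beside it stands a 7.4 kcal/mol barrier above the minimum at the reactant end of the path, in electronic energy at ωB97M-V/def2-TZVP//B3LYP-D3(BJ)/def2-SVP in the gas phase.

How far have the forming and breaking bonds come there, on average? Early or late is judged here by the bond orders: on average the two forming and breaking bonds have come 35% of their way at the transition state (early under 40%, late over 60%), which makes it early; the place on the way, in per cent of the stretch, is a second measure.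

At the transition state the reacting atoms C1, N4, B7, C3, C9 and C5 form a ring of six, in a chair. The path has a single stage.

Now C5 and C1 again, and C3 and B7. The point at 97% of the stretch of the path in which the bonds change has an electronic energy at B3LYP-D3(BJ)/def2-SVP in the gas phase of 18.1 kcal/mol below the minimum at the reactant end of the path, with 1.56 Å for C5-C1 (bond order 0.96), 2.52 Å for C3-B7 (0.08). From the point at 97% of that stretch the energy has 7.0 kcal/mol yet to fall to the minimum at the product end of the path. The whole step has a reaction energy that comes to -25.1 kcal/mol between the minima at the two ends of the path, in electronic energy at B3LYP-D3(BJ)/def2-SVP in the gas phase.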